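Exam question: for the step `CN(C)C(=O)[C:5]1([N+:9](=[O:8])[O-:3])CC[CH2:7]1>>CN(C)C(=O)[C:5]1=[CH:7]CC1.[N:9](=[O:8])[OH:3]`, trace the bonds that change, locate the transition state on the path and give the height of the barrier.

The reactant `CN(C)C(=O)[C:5]1([N+:9](=[O:8])[O-:3])CC[CH2:7]1` is built on a four-membered carbon ring. One ring atom, C5, carries no hydrogen: it bears the nitro group through C5-N9 and, as its other substituent, the dimethylamide group through the carbonyl carbon. Its ring neighbour C7 is a methylene carbon, and H7 is one of the hydrogens on it. The nitro nitrogen N9 has a double bond to O8 and a single bond to O3. The atoms H7, C7, C5, N9 and O3 thus form a chain, and H7-O3 joins its two ends.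

On the product side stand `CN(C)C(=O)[C:5]1=[CH:7]CC1`, which keeps the ring and the dimethylamide group on C5, and `[O:8]=[N:9][OH:3]`, which holds N9, O8, O3 and H7. Reading the two sides against each other, H7-C7 breaks, C5-N9 breaks and H7-O3 forms, while C7-C5 rises to a double bond.

As drawn, from left to right, this step is a five-centre loss of nitrous acid from a nitroalkane.

Three matters are open: where the transition state lies on the path, how high it stands, and how far the forming and breaking bonds have moved there. The level is B3LYP-D3(BJ)/def2-SVP in the gas phase, the energies are given in electronic energy and a barrier is counted from the minimum at the reactant end of the path, unless something else is named. By bond order is meant the Wiberg bond order in the IAO basis.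

On the way up, the bonds to look at are C5-N9, H7-C7 and H7-O3. Once 25% of the stretch of the path in which the bonds change lies behind, the electronic energy at B3LYP-D3(BJ)/def2-SVP in the gas phase has come to 18.4 kcal/mol above the minimum at the reactant end of the path; H7-O3 measures 2.10 Å (bond order 0.02), H7-C7 measures 1.10 Å (0.91), C5-N9 measures 1.89 Å (0.62).

Where does the transition state lie? 85% of the stretch of the path in which the bonds change lies before the transition state. How high does it stand? The calculation gives a 46.8 kcal/mol barrier at B3LYP-D3(BJ)/def2-SVP in the gas phase, in electronic energy, above the minimum at the reactant end of the path. Beside it stands a 50.6 kcal/mol barrier at ωB97M-V/def2-TZVP//B3LYP-D3(BJ)/def2-SVP in the gas phase, in electronic energy, above the minimum at the reactant end of the path.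

How far have the three forming and breaking bonds moved at the transition state? At the transition state the three forming and breaking bonds stand, on average, at 64% of their change in bond order; under 40% counts as early and over 60% as late, so it is late; the per cent of the stretch measures something else, the place on the way. The optimised transition state is s-cis: the non-reacting carbonyl group on C5 has its oxygen on the same side of its bond to C5 as the forming double bond C7-C5. The path has a single stage.

On the descent, the atom to look at is H7, between C7 and O3. Once 98% of the stretch of the path in which the bonds change lies behind, the electronic energy at B3LYP-D3(BJ)/def2-SVP in the gas phase has come to 39.0 kcal/mol above the minimum at the reactant end of the path; H7-O3 measures 1.01 Å (bond order 0.71), H7-C7 measures 1.69 Å (0.12), C5-N9 measures 2.34 Å (0.07).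

The point at 98% of that stretch is not the path's end: its energy stands 24.6 kcal/mol above the minimum at the product end of the path. The step comes with a reaction energy of 14.4 kcal/mol at B3LYP-D3(BJ)/def2-SVP in the gas phase, in electronic energy, between the minima at the two ends of the path.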